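What is the barrier of the step `C[C:9]#[C:1]C.N#CC[S:2][OH:4]>>C/[CH:9]=[C:1](\C)[S@@:2](CC#N)=[O:4]`, where does it stand among steps computed alike, and what is to be allowed for on a next step of its class? In the alkyne, C9 and C1 share the triple bond, and each carries one methyl group. In the sulfenic acid, S2 carries a cyanomethyl group and O4, and O4 carries H4. The step drawn here, read from left to right, is a syn addition of a sulfenic acid to an alkyne over five centres, giving the vinyl sulfoxide. The O4-H4 bond breaks, and H4 ends up on C9, where the C9-H4 bond forms. The C1-S2 bond forms at the other alkyne carbon. C9-C1 goes from a triple to a double bond, and S2-O4 from a single to a double bond. In the product, C9 bears the former H4 and C1 bears S2, each beside its methyl group, while S2 holds O4 as the sulfoxide oxygen. Counted from the separated molecules: electronic energies, gas phase, geometries from B3LYP-D3(BJ)/def2-SVP throughout. 12.1 kcal/mol at B3LYP-D3(BJ)/def2-SVP, 18.4 kcal/mol at ωB97M-V/def2-TZVP: this step's barrier moves by +6.3 kcal/mol between the two. The moves of 338 steps computed alike in its class have the median +6.1 kcal/mol; between +5.4 kcal/mol and +6.8 kcal/mol fall eight of ten moves: this step lies inside that span. Take what B3LYP-D3(BJ)/def2-SVP gives for the barrier of a next step computed alike, add the class's median, and the result estimates the ωB97M-V/def2-TZVP barrier within an allowance of 0.7 kcal/mol: eight of ten or more of the steps counted came within the allowance. Taken as it is, this step's barrier at B3LYP-D3(BJ)/def2-SVP misses the one at ωB97M-V/def2-TZVP by 6.3 kcal/mol; the sum comes to 18.2 kcal/mol with the median, 0.2 kcal/mol away: within the allowance. The 338 steps counted include this step.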